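Which bonds change in `FC(F)[C:3]#[N+:4][N-:6][CH:7]=[CH2:5]>>FC(F)[C:3]1=[N:4][N:6]=[CH:7][CH2:5]1`, and how high is the barrier of this step?

As drawn, from left to right, this step is a 1,5-electrocyclisation of an N-vinyl nitrile imine.

The one new bond to be made is C3-C5, between the two ends of the chain, and no bond has to be broken outright. C7-C5 drops to a single bond. N6-C7 rises to a double bond. C3-N4 drops from a triple bond to a double bond. N4 and N6 are joined by a single bond in both drawings.

The reactant is an open chain of five heavy atoms, running C3, N4, N6, C7, C5. C3 carries the difluoromethyl group, the one substituent on the chain other than hydrogen, and is triply bonded to N4. N4 bears the formal positive charge. N6 bears the formal negative charge and is singly bonded to N4 and to C7. C7 carries one hydrogen and is doubly bonded to C5, a methylene end with two hydrogens. The vinyl group thus stands on N6, and the far end of that vinyl group is the carbon that has to reach C3.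

The product is neutral as drawn, and the two formal charges of the reactant are gone. New in it is a five-membered ring of three carbons and two adjacent nitrogens, closed by C3-C5. C3 now bears the difluoromethyl group, N4 and C5, and C5 is a ring methylene between C3 and C7.

Gas phase, electronic energies, barriers from the reactant at its lowest located minimum; the geometries come from B3LYP-D3(BJ)/def2-SVP.

-1.2 kcal/mol: by so much this step's barrier moves from B3LYP/def2-SVP, 17.8 kcal/mol, to B3LYP-D3(BJ)/def2-SVP, 16.6 kcal/mol.

That move has a median of -1.5 kcal/mol in its class (100 steps computed alike) and runs from -2.0 kcal/mol to -0.7 kcal/mol in eight of ten: this step lies inside that span.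

For a next step of this class computed alike: add the class's median to the barrier at B3LYP/def2-SVP and allow for 0.8 kcal/mol: in eight of ten or more of these steps the sum lay that near the barrier at B3LYP-D3(BJ)/def2-SVP.

For this step the sum is 16.3 kcal/mol and the barrier at B3LYP-D3(BJ)/def2-SVP 16.6 kcal/mol: 0.3 kcal/mol apart, within the allowance; with nothing added the two barriers lie 1.2 kcal/mol apart; this step is itself among the 100 steps counted.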